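`O=C(c1cccc([C:5]#[N+:8][S-:2])c1)C(F)(F)F.CO[CH:7]=[CH2:3]`

I begin with the bonds. C5 and S2 each have to gain a new bond to carbon. C5-N8 has to go from triple to double, as drawn. C7-C3 has to drop to a single bond. Those two changes are common to both routes. What differs is the pairing of the four ends. On one route C5-C7 forms and S2-C3 forms. On the other route C5-C3 forms and S2-C7 forms.

Let me write down the partners. The first is `O=C(c1cccc([C:5]#[N+:8][S-:2])c1)C(F)(F)F`. Its chain runs from the aryl ring through C5 and N8 to S2, with a formal plus on N8 and a formal minus on S2. The ring also carries a trifluoromethyl ketone. The second is `CO[CH:7]=[CH2:3]`. C7 carries the methoxy group and C3 is the methylene end. The two ends of that double bond are distinct, so the two pairings give two different products.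

In `O=C(c1cccc([C:5]#[N+:8][S-:2])c1)C(F)(F)F.CO[CH:7]=[CH2:3]>>CO[C@H:7]1[C:5](c2cccc(C(=O)C(F)(F)F)c2)=[N:8][S:2][CH2:3]1` C7 ends up bonded to C5. That is the substituted carbon at carbon path. In `O=C(c1cccc([C:5]#[N+:8][S-:2])c1)C(F)(F)F.CO[CH:7]=[CH2:3]>>CO[C@H:7]1[S:2][N:8]=[C:5](c2cccc(C(=O)C(F)(F)F)c2)[CH2:3]1` C7 ends up bonded to S2. That is the substituted carbon at sulfur path. Each product is a five-membered ring in which sulfur and nitrogen stay bonded.

Three questions stand open. How far has each new bond come at its transition state? How high is each barrier? What differs between the two transition states in charge?

I take the bonds now, and I fix the terms: the charges are IAO charges and the bond orders are of Wiberg's kind, in the IAO basis, at B3LYP-D3(BJ)/def2-SVP. Starting with the pairing that joins C5 to C7, C5-C7 has made 33% of its change in bond order at the transition state of the substituted carbon at carbon path, and S2-C3 has made 30% of its change in bond order. Now the other pairing: C5-C3 has made 28% of its change in bond order at the transition state of the substituted carbon at sulfur path, and S2-C7 has made 17% of its change in bond order. Where do these saddle points lie on their paths? In the calculation, the transition state is early in both paths.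

Now I want the heights. Both paths leave from the same two molecules. Barriers are counted from the separated molecules; unless something else is named they are given in electronic energy, in the gas phase, at ωB97M-V/def2-TZVP//B3LYP-D3(BJ)/def2-SVP. The calculation has it that from the substituted carbon at carbon path to the substituted carbon at sulfur path the barrier in electronic energy above the separated molecules at ωB97M-V/def2-TZVP//B3LYP-D3(BJ)/def2-SVP in the gas phase goes down by 3.7 kcal/mol, from 11.5 kcal/mol to 7.8 kcal/mol. The substituted carbon at sulfur path is favoured over the substituted carbon at carbon path, of the paths computed.

Now the two products. For the two rings, the calculation says that the reaction energy in electronic energy between the separate, relaxed molecules of the two sides at ωB97M-V/def2-TZVP//B3LYP-D3(BJ)/def2-SVP in the gas phase on the substituted carbon at carbon path, -50.0 kcal/mol, is higher than that on the substituted carbon at sulfur path, -53.1 kcal/mol. I also look at the method that built the geometries. From that method, the calculation has it that the barrier in electronic energy above the separated molecules at B3LYP-D3(BJ)/def2-SVP in the gas phase on the substituted carbon at carbon path, 6.3 kcal/mol, is higher than that on the substituted carbon at sulfur path, 2.3 kcal/mol.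

Now the charges, atom by atom. C5 is bonded to a different carbon on each route. The charge on C5 at the transition state of the substituted carbon at sulfur path, 0.11 e, is more positive than that at the transition state of the substituted carbon at carbon path, 0.08 e. Next I take the two carbons of the old double bond, C7 and then C3. The optimised structure of the pairing that joins C5 to C7 has a charge of 0.04 e on C7 at the transition state of the substituted carbon at carbon path and a charge of -0.34 e on C3. The other pairing has a charge of 0.10 e on C7 at the transition state of the substituted carbon at sulfur path and a charge of -0.37 e on C3. Then S2, the atom I have kept for the end. The charge on S2 at the transition state of the substituted carbon at sulfur path, -0.05 e, is more negative than that at the transition state of the substituted carbon at carbon path, 0.06 e. Does the charge on S2 go along with the barrier here? In this pair the lower barrier in electronic energy above the separated molecules at ωB97M-V/def2-TZVP//B3LYP-D3(BJ)/def2-SVP in the gas phase goes with the more negative charge on S2 at the transition state.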